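`CC/[CH:1]=[N+:2](/C)[O-:7].FC(F)(F)[CH:5]=[CH2:6]>>CC[C@@H:1]1[N:2](C)[O:7][C@H:5](C(F)(F)F)[CH2:6]1`

`CC/[CH:1]=[N+:2](/C)[O-:7].C[CH:5]=[CH2:6]>>CC[C@@H:1]1[N:2](C)[O:7][C@H:5](C)[CH2:6]1`

One class holds both reactions shown: taken from left to right as drawn, either one is a 1,3-dipolar cycloaddition of a nitrone to an alkene.

The trifluoromethyl member and the methyl member start from the same nitrone. Its C1 carries an ethyl group and one hydrogen and is joined to N2 by a double bond; N2 carries a methyl group and O7, with the positive formal charge on N2 and the negative one on O7. The partner on the left-hand side of each member is an alkene with a double bond between C5 and C6, where C6 is a methylene end. The right-hand side of each member is one neutral molecule, a five-membered ring running through C1, N2, O7, C5 and C6. This ring has two bonds that the left-hand side lacks: C1-C6 forms, and O7-C5 forms. C1-N2 drops to a single bond, C6-C5 drops to a single bond, and the formal charges on N2 and O7 are gone. The one group that is changed stands directly on an atom whose bonds change, C5: a trifluoromethyl group in the trifluoromethyl member, a methyl group in the methyl member. On the left-hand side, C5 is an end of the alkene double bond; on the right-hand side, it is the ring carbon bonded to O7 and C6.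

The four reaction energies are electronic energies, computed for the gas phase; one definition serves both members: right-hand side less left-hand side, taken between the separate, relaxed molecules of the two sides; lower means further towards the negative; at 1.0 kcal/mol or less apart, two reaction energies are too close to call; the same structures, those optimised at B3LYP-D3(BJ)/def2-SVP, are used at both levels. Taken at B3LYP/def2-SVP, the reaction energy is -24.6 kcal/mol in the trifluoromethyl member's case and -23.9 kcal/mol in the methyl member's: a difference of 0.7 kcal/mol, too close to call. At B3LYP-D3(BJ)/def2-SVP the trifluoromethyl member shows a reaction energy of -31.5 kcal/mol, the methyl member one of -30.4 kcal/mol; the two differ by 1.1 kcal/mol, with the trifluoromethyl member the lower. The difference, the methyl member's reaction energy less the trifluoromethyl member's, is itself a reaction energy: that of a formal exchange, the methyl member's reaction run forwards and the trifluoromethyl member's run backwards. As the level changes, the trifluoromethyl member's reaction energy shifts by -6.9 kcal/mol, the methyl member's by -6.5 kcal/mol; that takes the difference from +0.7 kcal/mol to +1.1 kcal/mol: a change of 0.4 kcal/mol. Within the class (542 counted pairs from 654 reactions), 0.6 kcal/mol is the median size of a difference's change, 7.2 kcal/mol that of a reaction energy's shift; in eight pairs out of ten the change is 1.2 kcal/mol or less; 382 pairs can be ranked at B3LYP/def2-SVP, and at B3LYP-D3(BJ)/def2-SVP the ranking is unchanged in 344, reversed in 2 and lost, as too close, in 36; the pairs counted for the class include this pair. For one more pair from the class, the difference at B3LYP-D3(BJ)/def2-SVP can be put equal to the one at B3LYP/def2-SVP, a rule that is off by 1.2 kcal/mol or less eight times out of ten; the ranking is kept in 344 of 382 ranked pairs; for a single reaction energy the median shift is 7.2 kcal/mol: at least twice a difference's 0.6 kcal/mol; the counts compare one setting with the other and give no verdict on either level. Carried over unchanged, this pair's difference would be off by 0.4 kcal/mol, within the 1.2 kcal/mol allowed; and a ranking is possible at B3LYP-D3(BJ)/def2-SVP (the trifluoromethyl member lower) but not at B3LYP/def2-SVP.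

How often such an estimate holds was counted on some computed cases of the class; for further cases it may hold less often.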